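`O=C[N:8]=[CH2:2].[CH3:4][CH:9]=[CH2:3]`

Six atoms carry everything that happens here, and they close a ring at the transition state: H4, C2, N8, C3, C9 and C4. The two partners are `O=C[N:8]=[CH2:2]`, which has a formyl group on N8 and a methylene end C2, and propene, `[CH3:4][CH:9]=[CH2:3]`, whose methyl carbon C4 holds H4. The product is `O=C[N:8]([CH3:2])[CH2:3][CH:9]=[CH2:4]`. Reading round the ring from the drawn structures gives the list of changes. C3-N8 forms. H4-C2 forms. C4-H4 breaks. C2-N8 drops to a single bond, C9-C3 drops to a single bond, and C4-C9 rises to a double bond. The allyl unit ends up attached to nitrogen through the carbon that was the alkene terminus, and C2 becomes a methyl group.

A drawing gives the list and nothing else. What has to be known? Where on the path does the transition state lie? Does the hydrogen move while the bond to nitrogen is made, or does one event come first? Is there a resting place on the way? How high is the top, and how much does that height depend on the method?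

Two conventions have to be fixed at the start of any count. For the bonds, bond orders are Wiberg bond orders in the IAO basis. For the energies, what follows is electronic energy at B3LYP-D3(BJ)/def2-SVP in the gas phase wherever nothing else is named, with each barrier counted from the complex of the two partners.

Start with the general form of the path, which decides whether one top or several must be examined. In the calculation, the path has a single stage. One saddle point is then all there is to locate, and the transition state comes at 56% of the stretch of the path in which the bonds change.

What is there to look at in the ring at that place? Three things: the distance between C3 and N8, the distance from H4 to its old carbon C4, and the distance from H4 to its new carbon C2. The optimised path shows that at 56% of the stretch of the path in which the bonds change the electronic energy at B3LYP-D3(BJ)/def2-SVP in the gas phase is 25.6 kcal/mol above the complex of the two partners, with H4-C2 at 1.86 Å (bond order 0.17), C3-N8 at 1.77 Å (0.59), C4-H4 at 1.17 Å (0.78).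

The height of this point is the number a sceptic trusts only after seeing it from two sides. The geometry's own method yields a barrier of 25.6 kcal/mol in electronic energy above the complex of the two partners at B3LYP-D3(BJ)/def2-SVP in the gas phase. On the same geometry the second method returns a barrier of 34.3 kcal/mol in electronic energy above the complex of the two partners at ωB97M-V/def2-TZVP//B3LYP-D3(BJ)/def2-SVP in the gas phase.

Now the question of sequence. One point on a path is a thin basis for it; the whole course of each bond order has to be followed. Followed in that way, along the path H4-C2 lags behind C3-N8. And the bond that releases the hydrogen, against the one that receives it? Here along the path C4-H4 and H4-C2 change together.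

What remains is the product end. The things to check there are where H4 now sits between C4 and C2, and what the length of the bond to nitrogen has become. Close to the end of the stretch, at 98% of the stretch of the path in which the bonds change the electronic energy at B3LYP-D3(BJ)/def2-SVP in the gas phase is 12.3 kcal/mol below the complex of the two partners, with H4-C2 at 1.11 Å (bond order 0.89), C3-N8 at 1.52 Å (0.94), C4-H4 at 1.91 Å (0.06).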